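Could you show me how far the barrier of this step differs when I change the level of theory?

Let us begin with the drawing: `C[C:5](=O)/[CH:3]=[CH:8]\[OH:4]>>C[C:5](=O)[OH:4].[CH:8]#[CH:3]`. C5 carries a methyl group and a carbonyl oxygen, and it is bonded to C3. C3 is joined by a double bond to C8, and C8 bears the hydroxyl group with O4. Now compare the two sides of the arrow. O4 ends up on C5: the C5-O4 bond forms, while C5-C3 breaks and C8-O4 breaks. C8-C3 rises to a triple bond. At the saddle point the reacting atoms C5, C3, C8 and O4 form a ring of four atoms.

The saddle point and the minima on both sides were optimised at B3LYP-D3(BJ)/def2-SVP in the gas phase; each other level here is a single-point energy on those same structures. So two questions stand open. What does going from the geometry's own level to each other level do to the barrier? And how high is the barrier at each of them? Barriers are counted from the minimum at the reactant end of the path; unless something else is named they are given in electronic energy, in the gas phase, at B3LYP-D3(BJ)/def2-SVP.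

Begin with the dispersion term. At B3LYP-D3(BJ)/def2-SVP, in electronic energy, the D3(BJ) dispersion term moves the barrier, counted from the minimum at the reactant end of the path, by 0.4 kcal/mol, which counts as about the same. Now the second shift. Set against B3LYP-D3(BJ)/def2-SVP, ωB97M-V/def2-TZVP//B3LYP-D3(BJ)/def2-SVP lowers the barrier, counted from the minimum at the reactant end of the path, by 4.7 kcal/mol, both in electronic energy in the gas phase.

With both shifts in view, we can turn to the barrier itself. Keeping the structures of the saddle point and of the minima on both sides as B3LYP-D3(BJ)/def2-SVP gave them, the barrier in electronic energy above the minimum at the reactant end of the path in the gas phase is 98.2 kcal/mol at B3LYP-D3(BJ)/def2-SVP, 98.6 kcal/mol at B3LYP/def2-SVP and 93.5 kcal/mol at ωB97M-V/def2-TZVP.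

One more question remains: how far apart in energy do the two ends of the path lie? Here the calculation arrives at a reaction energy in electronic energy between the minima at the two ends of the path at B3LYP-D3(BJ)/def2-SVP in the gas phase that comes to 40.9 kcal/mol. Beside it stands a reaction energy in electronic energy between the minima at the two ends of the path at B3LYP/def2-SVP//B3LYP-D3(BJ)/def2-SVP in the gas phase that comes to 39.7 kcal/mol. The third level brings a reaction energy in electronic energy between the minima at the two ends of the path at ωB97M-V/def2-TZVP//B3LYP-D3(BJ)/def2-SVP in the gas phase that comes to 33.2 kcal/mol.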